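`Clc1cccc([N:5]=[N+:3]=[N-:9])c1.O=C1OC(=O)[CH:8]=[CH:7]1`

We have two bonds to make, N5-C7 and N9-C8, and the whole reaction on the board is `Clc1cccc([N:5]=[N+:3]=[N-:9])c1.O=C1OC(=O)[CH:8]=[CH:7]1>>O=C1OC(=O)[C@@H:8]2[N:9]=[N:3][N:5](c3cccc(Cl)c3)[C@H:7]12`. The step drawn here, read from left to right, is a 1,3-dipolar cycloaddition of an azide to an alkene. No drawn bond is lost outright. C7-C8 drops to a single bond, and N5-N3 drops to a single bond.

Let us read the left side slowly. N5 carries the aryl ring with its chlorine, N3 is the middle nitrogen with the formal positive charge, and N9 is the terminal nitrogen with the formal negative charge. In the other molecule, C7 and C8 are the two alkene carbons of a ring of five atoms, and each of them is bonded to a carbonyl carbon and to one hydrogen. Each new bond joins one end of the chain of three nitrogens to one alkene carbon: N5 goes to C7, and N9 goes to C8.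

Now the right side. N5 has three neighbours there: the aryl ring, N3 and C7. N9 and N3 are drawn with a double bond, and N9 is also bonded to C8. The formal charges are gone from the drawing. In the drawn product N5, N3, N9, C8 and C7 make up a new ring of five atoms, which shares C7-C8 with the old ring.

The drawings leave the path itself open, and we take our questions as we walk it from the left of the arrow to the right. We need two conventions on the board. For the energies, unless the sentence names something else, read every energy as electronic energy at B3LYP-D3(BJ)/def2-SVP in the gas phase and every barrier as measured from the complex of the two partners. For the bonds, the bond orders are of Wiberg's kind, in the IAO basis.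

Now we watch the pairs N5 with C7 and N9 with C8, and once 26% of the stretch of the path in which the bonds change lies behind, the electronic energy at B3LYP-D3(BJ)/def2-SVP in the gas phase has come to 12.4 kcal/mol above the complex of the two partners; N5-C7 measures 2.31 Å (bond order 0.14), N9-C8 measures 2.39 Å (0.13).

Where on this stretch does the transition state lie? The transition state comes at 53% of the stretch of the path in which the bonds change.

How high is the pass? The calculation puts it at a 17.8 kcal/mol barrier at B3LYP-D3(BJ)/def2-SVP in the gas phase, in electronic energy, above the complex of the two partners. Right beside it stands a 21.7 kcal/mol barrier at ωB97M-V/def2-TZVP//B3LYP-D3(BJ)/def2-SVP in the gas phase, in electronic energy, above the complex of the two partners.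

How far have the forming bonds come at that saddle point? At the transition state the two forming bonds stand, on average, at 41% of their change in bond order; under 40% counts as early and over 60% as late, so it is central; the per cent of the stretch measures something else, the place on the way.

And do N5-C7 and N9-C8 change together or one after the other? Along the path N9-C8 and N5-C7 change together. In numbers, N9-C8 has made half of its change by 59% of the stretch of the path in which the bonds change, and N5-C7 has made half of its change by 60% of that stretch. The path has a single stage.

Then we return to the same two pairs, N5 with C7 and N9 with C8, and once 96% of the stretch of the path in which the bonds change lies behind, the electronic energy at B3LYP-D3(BJ)/def2-SVP in the gas phase has come to 5.9 kcal/mol below the complex of the two partners; N5-C7 measures 1.57 Å (bond order 0.88), N9-C8 measures 1.58 Å (0.91).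

The point at 96% of that stretch is not the path's end: its energy stands 9.2 kcal/mol above the minimum at the product end of the path. The calculation finds a reaction energy of -15.1 kcal/mol at B3LYP-D3(BJ)/def2-SVP in the gas phase, in electronic energy, between the minima at the two ends of the path.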